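On seeing `C=C(C)C(C)=O` and `CO` beside the product `C=C(OC)C(C)(C)O`, the forecaster thought that one transition state was being asked to do a great deal. The labelled reaction is `C=[C:2]([C:4](C)=[O:3])[CH3:6].C[OH:7]>>C=[C:2]([O:7]C)[C:4](C)([OH:3])[CH3:6]`.

What has to change? Three bonds form and two break. C4-C6 forms, C2-O7 forms and O3-H7 forms. C6-C2 breaks and O7-H7 breaks. The reacting atoms make a ring of six atoms at the transition state.

How high did the forecaster expect the barrier to be? The forecaster reasoned that the reactants would have to bend into a compact cyclic arrangement. It reasoned that a methyl group should be a poor bridging group, since it was thought to have neither a lone pair nor a pi system to offer. The forecaster judged the carbonyl group to be the only real helper. A neutral alkyl shift joined to the addition of an alcohol should, the forecaster argued, cost more than a simple addition.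

What look did it expect for the transition state? The forecaster reasoned that the reorganisation of the bonds would have to be largely complete before any of it paid off, so the transition state should be late. The methyl carbon was expected to stand close to its new partner. The hydroxyl hydrogen should, the forecaster thought, be shared about equally between the two oxygens.

Bond orders (Wiberg, IAO basis) and IAO charges are ours, at B3LYP-D3(BJ)/def2-SVP on the geometries of the RGD1 data set. The saddle point and the energies are that set's own: electronic energies at B3LYP-D3/TZVP in the gas phase, each side as the set optimised it, each molecule on its own. The set assigned the saddle point to this reaction with a trained classifier, and it reports no path followed from it at a DFT level.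

Where does the methyl carbon stand at the saddle point? The optimised structure has C4-C6 measuring 1.71 Å at the transition state, with C6-C2 measuring 2.17 Å. On the new carbon-carbon distance: the forecast of 2.05 Å for C4-C6 is 0.34 Å longer than the calculated value.

Where is the hydrogen? The geometry shows O7-H7 measuring 1.01 Å and O3-H7 measuring 1.66 Å. The forecast of 1.30 Å for O7-H7 is 0.29 Å longer than the calculated value.

And the methanol oxygen? Toward the alkene carbon the calculation finds C2-O7 measuring 2.35 Å.

How far has each bond come? For the methyl group, C6-C2 has made 74% of its change in bond order, and C4-C6 has made 67% of its change in bond order. For the hydrogen, O7-H7 has made 19% of its change in bond order, and O3-H7 has made 18% of its change in bond order. For the carbon-oxygen bond, C2-O7 has made 16% of its change in bond order. Two contrasts belong here: C6-C2 is further along than C2-O7 at the transition state, and at the transition state, C4-C6 is further along than O7-H7. Over all five, the several forming and breaking bonds have made 39% of their change in bond order on average at the transition state. As to the position of the saddle point, the blind forecast that the transition state would be late does not hold: this is an early transition state.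

How do the two sides compare in energy? The computed energies give a reaction energy of -2.8 kcal/mol. For the back reaction there is a reverse barrier of 80.5 kcal/mol above the product.

How high is the climb in the forward direction? The saddle point stands at a barrier above the separate reactants that comes to 77.7 kcal/mol. Against that number, the blind forecast of 68.0 kcal/mol for the barrier lies 9.7 kcal/mol under the calculated value.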